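Look at `[H]/N=[C:4](\C[CH:2]=[O:5])[C:3](=O)O` beside `[H]/N=[C:4]1\C[C@@H:2]1[O:5][C:3](=O)O` and ask yourself what a forecaster, given only these two drawings, would think first. The forecaster pictured a carboxyl group that would have to leave carbon and settle on oxygen while a small ring closed. It reasoned that all of this should be accommodated in one cyclic transition state.

Let us read the drawings ourselves before we go on. In the reactant the carboxyl carbon C3 is bonded to the imine carbon C4, and one methylene group separates C4 from the aldehyde carbon C2, which carries O5. In the product C3 is attached to O5. The C3-C4 bond breaks, the C3-O5 bond forms, and the C4-C2 bond forms, so that C4, the methylene carbon and C2 make a three-membered ring. The C2-O5 bond drops to a single bond.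

How high did the forecaster expect the barrier to be? The forecaster judged the carboxyl carbon to be a poor migrating group. It reasoned that C4 would give up its conjugation with the carboxyl group as their bond stretched. It thought that building the small ring with its exocyclic imine should cost energy along the path, and that no catalyst or polar medium would help. The guessed barrier was meant to be very high.

Where did it expect the saddle point to lie? The forecaster reasoned that the product should lie well above the reactant, so the transition state would be late. The forecaster pictured the C3-C4 bond as considerably stretched there, and it expected the C4-C2 contact to be fairly short already.

Now to the calculation, and to geometry before energy. The reacting atoms C2, O5, C3 and C4 make up a ring of four atoms at the saddle point. What happens to the bond that opens? It starts with C3-C4 at 1.53 Å at the reactant end of the path, and the optimised saddle point has C3-C4 at 1.86 Å at the transition state. The forecast of 2.15 Å for C3-C4 is 0.29 Å longer than the calculated value. Turn next to the ring closure. The same structure shows C4-C2 at 1.73 Å, on the way to C4-C2 at 1.47 Å at the product end of the path. For this distance, the blind forecast of 2.05 Å for C4-C2 at the transition state is 0.32 Å longer than the calculated value. The carbon-oxygen contact completes the set, with C3-O5 at 1.67 Å.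

How far along is each bond? You need a convention here: by bond order is meant the Wiberg bond order in the IAO basis, by charge the IAO charge, at B3LYP-D3(BJ)/def2-SVP. On that measure, C4-C2 stands at 51% of its change in bond order at the transition state, and C3-O5 stands at 49% of its change in bond order. For the bond being given up, C3-C4 stands at 52% of its change in bond order. The three forming and breaking bonds have made 51% of their change in bond order on average. Along the path the bonds change in one stage. As to where the saddle point lies, the blind forecast that the transition state would be late does not hold: the saddle point is central.

That leaves the energies, and they need a convention too: the level is M06-2X/def2-TZVP//B3LYP-D3(BJ)/def2-SVP in the gas phase and the energies are given in electronic energy, unless something else is named; a barrier is counted from the minimum at the reactant end of the path. Between reactant and product the computation places a 25.5 kcal/mol reaction energy in electronic energy between the minima at the two ends of the path at M06-2X/def2-TZVP//B3LYP-D3(BJ)/def2-SVP in the gas phase. And how high is the climb? The calculation finds a barrier in electronic energy above the minimum at the reactant end of the path at M06-2X/def2-TZVP//B3LYP-D3(BJ)/def2-SVP in the gas phase that comes to 99.5 kcal/mol. On that height, the blind forecast of 55.0 kcal/mol for the barrier in electronic energy above the minimum at the reactant end of the path at M06-2X/def2-TZVP//B3LYP-D3(BJ)/def2-SVP in the gas phase lies 44.5 kcal/mol under the calculated value.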